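The question: for the step `COC(=O)[c:3]1o[cH:2][cH:5][cH:4]1.CC/[CH:8]=[N:7]/C>>CC[C@@H:8]1[C@:3]2(C(=O)OC)O[C@@H:2]([CH:5]=[CH:4]2)[N:7]1C`, how high is the barrier, how long are the forming bonds at the transition state, and where does that state lie along the path?

A forecaster could see the structures, the bonds that change, the level, the medium and what was asked, and it could see no number of the calculation. As drawn, from left to right, this step is a hetero-Diels-Alder reaction of a diene with a heterodienophile. Partner A is `COC(=O)[c:3]1[cH:4][cH:5][cH:2]o1`, which bears C2, C3, C4 and C5, and partner B is `CC/[CH:8]=[N:7]/C`, which bears N7 and C8. C3 carries the ester group, C8 the ethyl group and N7 a methyl group. Two bonds form, C3-C8 and C2-N7. In the product, C4-C5 rises to a double bond, while C3-C4, C5-C2 and C8-N7 each drop to a single bond.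

The forecaster reasoned that partner A would have to surrender the stabilisation of its ring, and that the ester group at C3 would draw electron density from the carbon that must bond to C8. It reasoned that partner B would get no help, with no activating group on N7 and no acid present. The forecaster judged the two partners poorly matched, and it reasoned that joining two molecules into one would add an entropic penalty. From these points the forecaster guessed a free-energy barrier above the separated molecules.

For the geometry, the forecaster expected the two forming bonds to be unequal. It reasoned that the lone pair on N7 would advance C2-N7, and that partial carbon-nitrogen bonds at saddle points would be intrinsically shorter than carbon-carbon ones. It expected the ester group and the new quaternary centre at C3 to hold C3-C8 back as the long contact. The forecaster reasoned that loss of the ring's stabilisation would push the saddle point toward the product, and that the long C3-C8 contact would keep it from being truly late; it concluded that the transition state would be central.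

Now the answer from the calculation. It locates a saddle point with a single imaginary frequency of 509i cm-1. The carbon-carbon contact there has C3-C8 measuring 2.17 Å at the transition state. The forecast of 2.45 Å for C3-C8 proved 0.28 Å too long. On the nitrogen side stands C2-N7 measuring 1.84 Å. The forecast of 2.05 Å for C2-N7 proved 0.21 Å too long. Then the path closes with C3-C8 measuring 1.59 Å at the product end of the path and C2-N7 measuring 1.49 Å.

Where does the transition state lie? Along the path the bonds change in one stage. The charges are IAO charges and the bond orders are of Wiberg's kind, in the IAO basis, at B3LYP-D3(BJ)/def2-SVP. The saddle point carries a bond order of 0.40 for C3-C8 at the transition state and a bond order of 0.55 for C2-N7. C3-C8 has made 44% of its change in bond order, and C2-N7 has made 58% of its change in bond order. On average the two forming bonds stand at 51% of their change in bond order. The blind forecast that the transition state would be central holds: this is a central transition state.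

That leaves the energies. Here, what follows is free energy (low modes after Grimme, 1 M) at ωB97M-V/def2-TZVP on geometries from B3LYP-D3(BJ)/def2-SVP in the gas phase, with each barrier counted from the separated molecules, wherever nothing else is named. Over the whole step the calculation has a 16.7 kcal/mol reaction energy in free energy (low modes after Grimme, 1 M) between the separate, relaxed molecules of the two sides at ωB97M-V/def2-TZVP//B3LYP-D3(BJ)/def2-SVP in the gas phase. At the saddle point, the 28.8 kcal/mol of electronic energy to distort partner A, the 17.3 kcal/mol of electronic energy to distort partner B and the electronic interaction energy of -20.1 kcal/mol between them add up to the barrier of 26.0 kcal/mol in electronic energy above the separated molecules at B3LYP-D3(BJ)/def2-SVP in the gas phase. Of the two partners, the electronic distortion energy of partner A at B3LYP-D3(BJ)/def2-SVP in the gas phase, 28.8 kcal/mol, is larger than that of partner B, 17.3 kcal/mol. Keeping the structures of the saddle point and of the minima on both sides as B3LYP-D3(BJ)/def2-SVP gave them, the barrier in free energy (low modes after Grimme, 1 M) above the separated molecules in the gas phase is 39.9 kcal/mol at B3LYP-D3(BJ)/def2-SVP, 44.4 kcal/mol at B3LYP-D3(BJ)/def2-TZVP, 39.2 kcal/mol at M06-2X/6-31G(d), 45.3 kcal/mol at ωB97X-D/def2-TZVP and 42.2 kcal/mol at ωB97M-V/def2-TZVP. The blind forecast of 36.0 kcal/mol for the barrier in free energy (low modes after Grimme, 1 M) above the separated molecules at ωB97M-V/def2-TZVP//B3LYP-D3(BJ)/def2-SVP in the gas phase proved 6.2 kcal/mol too low.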